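`COC(=O)[C:3]1=[C:4](c2ccc(Br)cc2)[C@H:9]2O[C@@H:2]1[CH:8]=[CH:6]2`

The bonds that have to break are C9-C6 and C2-C8, in the reaction `COC(=O)[C:3]1=[C:4](c2ccc(Br)cc2)[C@H:9]2O[C@@H:2]1[CH:8]=[CH:6]2>>COC(=O)[c:3]1[c:4](-c2ccc(Br)cc2)[cH:9]o[cH:2]1.[CH:6]#[CH:8]`.

The step drawn here, read from left to right, is a retro-Diels-Alder loss of an alkyne from a 7-oxanorbornadiene to a furan.

Does any bond have to be made between atoms that start apart? None does: every pair of atoms bonded in the products is already bonded in the reactant, and the other changes are changes of order along bonds that stay.

What is the reactant built from? `COC(=O)[C:3]1=[C:4](c2ccc(Br)cc2)[C@@H:9]2[CH:6]=[CH:8][C@H:2]1O2` is a bicycle with two bridgeheads, C2 and C9, each bearing one hydrogen. Three bridges join them: a single oxygen atom, the pair C3 and C4 linked by a double bond, and the pair C8 and C6 linked by a double bond. C3 and C8 are attached to C2; C4 and C6 are attached to C9. The oxygen bridge and the pair C3 and C4 make up a five-membered ring with the bridgeheads, and the two carbon bridges make up a six-membered carbocycle with them.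

What sits on these atoms? C3 carries the methyl ester group and C4 carries a para-bromophenyl group. C8 and C6 each bear one hydrogen.

Where do the electrons of the two broken bonds end up? C8-C6 rises to a triple bond, and C8 and C6 leave as `C#C`. C9-C4 and C3-C2 each rise to a double bond, and C4-C3 drops to a single bond.

What is new in `COC(=O)[c:3]1[cH:2]o[cH:9][c:4]1-c1ccc(Br)cc1`? The five-membered ring now is a furan, with hydrogen on C2 and C9, flanking the oxygen, and the ester and aryl groups on the neighbouring carbons C3 and C4.

Geometries from B3LYP-D3(BJ)/def2-SVP; on them electronic energies in the gas phase, barriers from the reactant at its lowest located minimum.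

This step's barrier reads 40.1 kcal/mol at B3LYP/def2-SVP and 40.1 kcal/mol at B3LYP-D3(BJ)/def2-SVP, a move by 0.0 kcal/mol.

The 153 steps of its class computed alike show -0.1 kcal/mol in the median for that change, eight of ten between -0.5 kcal/mol and +0.7 kcal/mol: this step lies inside that span.

A small median move, -0.1 kcal/mol: on a next step of this class computed alike allow for 0.8 kcal/mol around the barrier at B3LYP/def2-SVP with the median added: so near the sum came to the barrier at B3LYP-D3(BJ)/def2-SVP in eight of ten or more of these steps.

For this step the sum is 40.0 kcal/mol and the barrier at B3LYP-D3(BJ)/def2-SVP 40.1 kcal/mol: 0.1 kcal/mol apart, within the allowance.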